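Take the two ylides as you would draw them. In `CC(C)/[CH:9]=[N+:10](/C)[CH2-:8]` the carbon C9 bears an isopropyl group, and in `C/[N+:10]([CH2-:8])=[CH:9]/[C:5](C)=[O:2]` the same carbon bears an acetyl group. Both have a methyl group on N10 and a methylene end at C8, and both meet the same partner, `C#CBr`. What happens to them? Here is the isopropyl case as drawn: `CC(C)/[CH:9]=[N+:10](/C)[CH2-:8].Br[C:4]#[CH:1]>>CC(C)[C@@H:9]1[N:10](C)[CH2:8][CH:1]=[C:4]1Br`. Two bonds form, C9-C4 and C8-C1, and a five-membered ring closes with bromine left on C4. So where does the change sit? Directly on C9, an atom that gains a bond.

What would you predict from these drawings alone? The forecaster reasoned that the acetyl group would draw electron density away from C9. It expected that group to stabilise the separated ylide as well. It assumed that the alkyne would be essentially a neutral partner. It thought that an isopropyl group would leave the negative charge on the carbons and keep the frontier orbital higher. The forecaster concluded that the isopropyl member would have the lower barrier; it also guessed at the size of the gap.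

Energies are given in electronic energy at ωB97M-V/def2-TZVP//B3LYP-D3(BJ)/def2-SVP in the gas phase and a barrier is counted from the separated molecules, unless something else is named. On the direction: the blind forecast that the isopropyl member would have the lower barrier holds: the barrier in electronic energy above the separated molecules at ωB97M-V/def2-TZVP//B3LYP-D3(BJ)/def2-SVP in the gas phase for the isopropyl member, -1.0 kcal/mol, is lower than that for the acetyl member, 5.2 kcal/mol. In the calculation, the barrier in electronic energy above the separated molecules at ωB97M-V/def2-TZVP//B3LYP-D3(BJ)/def2-SVP in the gas phase of the isopropyl member lies 6.2 kcal/mol below that of the acetyl member. As for the size of that gap, the blind forecast of 2.5 kcal/mol for the gap by which the isopropyl member would lie below the other, both barriers taken in electronic energy above the separated molecules at ωB97M-V/def2-TZVP//B3LYP-D3(BJ)/def2-SVP in the gas phase, came out 3.7 kcal/mol too small.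

Now put the two transition states side by side, and decide for yourself what you make of them. Charges are IAO charges and bond orders are Wiberg bond orders in the IAO basis, at B3LYP-D3(BJ)/def2-SVP. Which bond do you ask about? Start with C9-C4, the bond at the changed carbon: C9-C4 at the transition state of the isopropyl member, 2.61 Å, is longer than that bond at the transition state of the acetyl member, 2.53 Å. Then take C8-C1 at the methylene end: C8-C1 at the transition state of the isopropyl member, 2.68 Å, is longer than that bond at the transition state of the acetyl member, 2.43 Å. Now look inside each structure: C9-C4 at the transition state of the isopropyl member, 2.61 Å, is shorter than C8-C1, 2.68 Å, while C8-C1 at the transition state of the acetyl member, 2.43 Å, is shorter than C9-C4, 2.53 Å. And how far has each bond come? C9-C4 and C8-C1 are about equally far along at the transition state of the isopropyl member, and at the transition state of the acetyl member, C8-C1 and C9-C4 are about equally far along. Placed on the path, the transition state is early in both members. Where does the step end? For the two products, the reaction energy in electronic energy between the separate, relaxed molecules of the two sides at ωB97M-V/def2-TZVP//B3LYP-D3(BJ)/def2-SVP in the gas phase for the acetyl member, -77.7 kcal/mol, is higher than that for the isopropyl member, -93.8 kcal/mol.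

Now the charges on the reacting carbons. At the alkyne end, the two members are about the same in the charge on C4 and the charge on C1, all at the transition state. At the changed carbon, the charge on C9 at the transition state of the isopropyl member, -0.14 e, is more positive than that at the transition state of the acetyl member, -0.20 e. The forecaster's expectation that the acetyl group would draw electron density away from C9 is not borne out by these transition-state charges. Turn to the methylene end: the charge on C8 at the transition state of the acetyl member, -0.21 e, is more positive than that at the transition state of the isopropyl member, -0.34 e. Does the charge on C8 go along with the barrier in this pair?

In this pair the lower barrier in electronic energy above the separated molecules at ωB97M-V/def2-TZVP//B3LYP-D3(BJ)/def2-SVP in the gas phase goes with the more negative charge on C8 at the transition state.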